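Which bonds are made and which are lost in the step `COC(=O)CC[C:1](=[O:9])[CH2:8][SiH3:3]>>COC(=O)CC[C:1]([O:9][SiH3:3])=[CH2:8]`? In the reactant, the carbonyl carbon C1 bears three groups: the oxygen O9 as a ketone, the methylene carbon C8, and a chain of two further methylene groups that ends in a methyl ester. C8 bears the silyl group through its silicon Si3, and Si3 carries three hydrogens. As drawn, from left to right, this step is a 1,3-shift of a silyl group from carbon to oxygen.

The reactant is a keto ester with silicon on the carbon next to the ketone, and O9 in it is bonded to C1 alone. The product is an isomer of it, an enol silyl ether, in which O9 links C1 to Si3 and C8 is a terminal methylene group. C8 and O9 are both bonded to C1, so C1 is the atom between the old and the new site of silicon. The new bond is Si3-O9, between silicon and the former carbonyl oxygen. Si3-C8 is lost. C8-C1 rises to a double bond. C1-O9 drops to a single bond.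

Electronic energies in the gas phase are used throughout; by reaction energy is meant the difference between the reactant and the product, each at its lowest located minimum; one set of geometries, optimised at B3LYP-D3(BJ)/def2-SVP, serves both levels. This step's reaction energy is -2.5 kcal/mol at B3LYP/def2-SVP and -3.9 kcal/mol at B3LYP-D3(BJ)/def2-SVP: the reaction energy shifts by -1.4 kcal/mol. Among the 203 steps counted for this class, the median shift is +1.4 kcal/mol and eight of ten fall between +0.2 kcal/mol and +2.8 kcal/mol; this step, one of those counted, lies under that span. Given a further step of the class, the estimate of the reaction energy at B3LYP-D3(BJ)/def2-SVP is the value at B3LYP/def2-SVP plus 1.4 kcal/mol, with a margin of 1.4 kcal/mol (how far the span above reaches from its median); that margin is on the change of level alone. Applied to this step, the rule turns -2.5 kcal/mol into -1.1 kcal/mol (plus 1.4 kcal/mol); at B3LYP-D3(BJ)/def2-SVP the calculation gives -3.9 kcal/mol, a gap of 2.8 kcal/mol, outside the margin.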